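I read the groups off this drawing: `FC(F)c1ccc([C:9]#[N+:4][S-:8])cc1.Br[C:6]#[CH:3]>>FC(F)c1ccc(-[c:9]2[n:4][s:8][c:6](Br)[cH:3]2)cc1`. C9 carries the phenyl ring, and the difluoromethyl group stands on the ring position opposite the one joined to C9. N4 sits next to C9 and bears the formal plus charge. S8 is the end atom and bears the formal minus charge. On the other molecule, C6 carries the bromine and C3 carries hydrogen.

Now I pair the ends. C9 meets C3, so C9-C3 forms. S8 meets C6, so S8-C6 forms. That makes two new bonds, and no bond is drawn as breaking. C9-N4 and C3-C6 are both drawn triple on the left, and on the right both stand inside the ring. The ring runs C9, N4, S8, C6, C3. The product as drawn holds a five-membered ring, with the bromine still on C6 and the hydrogen still on C3.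

The step drawn here, read from left to right, is a 1,3-dipolar cycloaddition of a nitrile sulfide to an alkyne.

The saddle point and the minima on both sides were optimised at B3LYP-D3(BJ)/def2-SVP in gas phase. Three questions stand open. How high is the barrier? What is the reaction energy? How far does each number differ from level to level?

I fix my convention now: what follows is electronic energy at B3LYP-D3(BJ)/def2-SVP in the gas phase wherever nothing else is named, with each barrier counted from the separated molecules. The saddle point of this step lies at a barrier of 8.6 kcal/mol in electronic energy above the separated molecules at B3LYP-D3(BJ)/def2-SVP in the gas phase. Across the whole step, the calculation arrives at a -84.7 kcal/mol reaction energy in electronic energy between the separate, relaxed molecules of the two sides at B3LYP-D3(BJ)/def2-SVP in the gas phase. I take these two numbers as my reference.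

Now the other levels. Each one is a single point on the structures I already have. I start with the two levels that share a functional, one basis set after the other.

The first of the pair assigns the step a barrier of 13.5 kcal/mol in electronic energy above the separated molecules at M06-2X/6-31G(d)//B3LYP-D3(BJ)/def2-SVP in the gas phase. For the two ends of the step, I write down a -87.2 kcal/mol reaction energy in electronic energy between the separate, relaxed molecules of the two sides at M06-2X/6-31G(d)//B3LYP-D3(BJ)/def2-SVP in the gas phase. I check this against my reference: in electronic energy in the gas phase, the change from B3LYP-D3(BJ)/def2-SVP to M06-2X/6-31G(d)//B3LYP-D3(BJ)/def2-SVP raises the barrier, counted from the separated molecules, by 4.9 kcal/mol.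

Next comes the second basis set. The step now has a barrier of 14.1 kcal/mol in electronic energy above the separated molecules at M06-2X/def2-TZVP//B3LYP-D3(BJ)/def2-SVP in the gas phase. Its two ends stand at a -84.3 kcal/mol reaction energy in electronic energy between the separate, relaxed molecules of the two sides at M06-2X/def2-TZVP//B3LYP-D3(BJ)/def2-SVP in the gas phase. Again I check the reference: in electronic energy in the gas phase, the change from B3LYP-D3(BJ)/def2-SVP to M06-2X/def2-TZVP//B3LYP-D3(BJ)/def2-SVP raises the barrier, counted from the separated molecules, by 5.5 kcal/mol.

I leave that pair and turn to another functional. Here the saddle point lies at a barrier of 13.9 kcal/mol in electronic energy above the separated molecules at ωB97X-D/def2-TZVP//B3LYP-D3(BJ)/def2-SVP in the gas phase. The two ends give a -88.8 kcal/mol reaction energy in electronic energy between the separate, relaxed molecules of the two sides at ωB97X-D/def2-TZVP//B3LYP-D3(BJ)/def2-SVP in the gas phase. In electronic energy in the gas phase, the change from B3LYP-D3(BJ)/def2-SVP to ωB97X-D/def2-TZVP//B3LYP-D3(BJ)/def2-SVP raises the barrier, counted from the separated molecules, by 5.3 kcal/mol.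

One level remains, and I take it the same way. The step receives a barrier of 9.4 kcal/mol in electronic energy above the separated molecules at PBE0-D3(BJ)/def2-TZVP//B3LYP-D3(BJ)/def2-SVP in the gas phase. Its two ends come to a -94.4 kcal/mol reaction energy in electronic energy between the separate, relaxed molecules of the two sides at PBE0-D3(BJ)/def2-TZVP//B3LYP-D3(BJ)/def2-SVP in the gas phase. In electronic energy in the gas phase, the change from B3LYP-D3(BJ)/def2-SVP to PBE0-D3(BJ)/def2-TZVP//B3LYP-D3(BJ)/def2-SVP moves the barrier, counted from the separated molecules, by 0.8 kcal/mol, which counts as about the same.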